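The bonds to be made and broken are read off the drawing: `CC[C:3]#[N+:1][N-:4]C.COC[C:9](C)=[CH2:8]>>CC[C:3]1=[N:1][N:4](C)[CH2:8][C@:9]1(C)COC`. The step drawn here, read from left to right, is a 1,3-dipolar cycloaddition of a nitrile imine to an alkene. Two bonds form: C3-C9 and N4-C8. The nitrile imine is a chain of three atoms, C3, N1 and N4, drawn with a triple bond between C3 and N1, a formal plus charge on N1 and a formal minus charge on N4. An ethyl group stands on C3 and a methyl group on N4. The alkene has its double bond between C8 and C9: C8 is a methylene end, and C9 carries a methyl group and a methoxymethyl group. The new bonds join C3 to the substituted alkene carbon and N4 to the methylene end. In the product, C9-C8 drops to a single bond and C3-N1 drops to a double bond. That product is a five-membered ring of C3, N1, N4, C8 and C9, and it bears no formal charges. Its C9 has four carbon neighbours: C3, C8, the methyl carbon and the carbon of the methoxymethyl group. This centre is drawn with one defined configuration. As its zero a barrier has the separated molecules; the level is B3LYP-D3(BJ)/def2-SVP throughout, and the kind of energy is electronic; the structures are the gas-phase ones throughout, and a solvent model is laid on them in single-point calculations. This step's barrier is 3.7 kcal/mol in the gas phase and 4.6 kcal/mol in a conductor-like polarizable continuum model of toluene: a change of +0.9 kcal/mol. Taking the 217 counted steps of the class together, the shifts centre on a median of +1.2 kcal/mol, with eight of ten inside +0.8 kcal/mol to +1.7 kcal/mol; this step, itself counted, lies within that span. If a further step of this class is in question, add 1.2 kcal/mol to the value in the gas phase, and the result estimates that step's barrier in the conductor-like model of toluene, the margin being 0.5 kcal/mol, the farthest that the span runs from its median; the margin tells how well the one medium's barrier can stand in for the other's, nothing on the continuum model's accuracy. On the present step 3.7 kcal/mol plus 1.2 kcal/mol comes out at 4.9 kcal/mol; in the conductor-like model of toluene the calculation finds 4.6 kcal/mol, a distance of 0.3 kcal/mol, inside the margin; the barrier in the gas phase, left as it is, lies 0.9 kcal/mol from the value computed in the conductor-like model of toluene.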